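Notes to self on `[CH2:9]=[N+:8]=[N-:7].COC(=O)C1=CC(=O)[CH:2]=[CH:5]C1=O>>COC(=O)C1=CC(=O)[C@H:2]2[N:7]=[N:8][CH2:9][C@H:5]2C1=O`. Start with what sits around the reacting atoms. In the quinone `COC(=O)C1=CC(=O)[CH:2]=[CH:5]C1=O`, C2 and C5 are the two ends of a ring double bond, and each of them is joined to a ring ketone carbon. The other double bond of that six-membered ring carries the methyl ester group and takes no part. In `[CH2:9]=[N+:8]=[N-:7]`, C9 is a methylene end, N8 is the middle atom with the formal positive charge, and N7 is the terminal atom with the formal negative charge. C9-C5 forms and N7-C2 forms, while C5-C2 drops to a single bond and C9-N8 drops to a single bond. At the saddle point the reacting atoms form a ring of five atoms.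

Before any number, the blind reasoning. The forecaster reasoned that the attacked double bond would be electron-poor next to its two ketone groups. It reasoned that C9 would be the nucleophilic end of the dipole, so that the filled orbital of the dipole would pair with the empty orbital of the quinone. The barrier should therefore sit below that of an unactivated alkene. On the energy of reaction, the forecaster argued that two sigma bonds replacing two pi bonds should give a strong driving force. It expected the lost conjugation of the quinone enone, the lost delocalisation of the dipole and the fused new ring to take something back.

Convention for these notes: unless something else is named, an energy here is an electronic energy at ωB97M-V/def2-TZVP on geometries from B3LYP-D3(BJ)/def2-SVP in the gas phase, and a barrier is counted from the separated molecules. On the height of the saddle point, the blind forecast of 10.0 kcal/mol for the barrier in electronic energy above the separated molecules at ωB97M-V/def2-TZVP//B3LYP-D3(BJ)/def2-SVP in the gas phase came out 2.8 kcal/mol too high. The blind forecast of -36.0 kcal/mol for the reaction energy in electronic energy between the separate, relaxed molecules of the two sides at ωB97M-V/def2-TZVP//B3LYP-D3(BJ)/def2-SVP in the gas phase came out 3.3 kcal/mol too low.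

Now the kinds of energy. With vibrations at their zero point included, I get a barrier in electronic energy with zero-point energy above the separated molecules at ωB97M-V/def2-TZVP//B3LYP-D3(BJ)/def2-SVP in the gas phase that comes to 9.2 kcal/mol. Next comes a barrier in enthalpy above the separated molecules at ωB97M-V/def2-TZVP//B3LYP-D3(BJ)/def2-SVP in the gas phase that comes to 8.2 kcal/mol. The harmonic treatment yields a barrier in free energy (harmonic, 1 atm) above the separated molecules at ωB97M-V/def2-TZVP//B3LYP-D3(BJ)/def2-SVP in the gas phase that comes to 21.1 kcal/mol. Handling the soft vibrations differently leaves a barrier in free energy (low modes after Grimme, 1 atm) above the separated molecules at ωB97M-V/def2-TZVP//B3LYP-D3(BJ)/def2-SVP in the gas phase that comes to 21.4 kcal/mol. The standard state of a free energy for dissolved species is a fixed concentration of one mole per litre for every species, in place of a fixed gas pressure. With that change the calculation has a barrier in free energy (low modes after Grimme, 1 M) above the separated molecules at ωB97M-V/def2-TZVP//B3LYP-D3(BJ)/def2-SVP in the gas phase that comes to 19.5 kcal/mol.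

Then the level, on unchanged geometries: with the saddle point and the minima on both sides kept as optimised at B3LYP-D3(BJ)/def2-SVP, the barrier in electronic energy above the separated molecules in the gas phase comes to 3.9 kcal/mol at B3LYP-D3(BJ)/def2-SVP, 5.2 kcal/mol at M06-2X/6-31G(d), 3.9 kcal/mol at PBE0-D3(BJ)/def2-TZVP and 7.2 kcal/mol at ωB97M-V/def2-TZVP. As shifts: set against B3LYP-D3(BJ)/def2-SVP, M06-2X/6-31G(d)//B3LYP-D3(BJ)/def2-SVP raises the barrier, counted from the separated molecules, by 1.3 kcal/mol, both in electronic energy in the gas phase. Set against B3LYP-D3(BJ)/def2-SVP, PBE0-D3(BJ)/def2-TZVP//B3LYP-D3(BJ)/def2-SVP moves the barrier, counted from the separated molecules, by 0.0 kcal/mol, which counts as about the same, both in electronic energy in the gas phase.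

Solvent models to finish. Going from the gas phase to a conductor-like polarizable continuum model of acetonitrile at B3LYP-D3(BJ)/def2-SVP, in electronic energy, lowers the barrier, counted from the separated molecules, by 2.1 kcal/mol. Going from the gas phase to the SMD (solvation model based on density) continuum model of acetonitrile at B3LYP-D3(BJ)/def2-SVP, in electronic energy, lowers the barrier, counted from the separated molecules, by 2.4 kcal/mol. Going from the gas phase to the SMD (solvation model based on density) continuum model of toluene at B3LYP-D3(BJ)/def2-SVP, in electronic energy, moves the barrier, counted from the separated molecules, by 0.9 kcal/mol, which counts as about the same.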